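Which bonds have to be made and broken in `CC[CH:2]=[O:8].C[CH:9](O)[OH:3]>>C[C:9](O)=[O:3].CC[CH2:2][OH:8]`? The steps of one class all share one pattern of changing bonds between the same elements; in this step a carbon-hydrogen bond forms, a hydrogen-oxygen bond forms, a carbon-hydrogen bond breaks, a hydrogen-oxygen bond breaks, a carbon-oxygen single bond becomes a double bond and a carbon-oxygen double bond becomes a single bond; the members are steps that start from two molecules, taken from a public data set and computed anew. Of a structure only the changing bonds, and which of them have an atom in common, decide on membership; 9 non-hydrogen atoms is the largest member's size.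

H9-C2 and H3-O8 form, and C9-H9 and O3-H3 break. C2-O8 drops to a single bond, and C9-O3 rises to a double bond.

What are the two molecules? One is propanal, `CC[CH:2]=[O:8]`, an aldehyde: C2 is the carbonyl carbon, with an ethyl group, one hydrogen and the double bond to O8. The other is `C[CH:9](O)[OH:3]`, the hydrate of acetaldehyde, a diol: C9 carries a methyl group, H9, the hydroxyl oxygen O3 with its hydrogen H3, and a second hydroxyl group.

How are the reacting atoms linked at the saddle point? C2, O8, H3, O3, C9 and H9 form a ring of six atoms there, with the carbon-bound hydrogen between the two carbons and the oxygen-bound hydrogen between the two oxygens.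

What comes out? C9 now bears a carbonyl oxygen in O3, beside its methyl and hydroxyl groups, and the diol has become acetic acid, `CC(=O)O`. C2 now bears two hydrogens and a hydroxyl group, and propanal has become propanol, `CCCO`.

Counted from the separated molecules: electronic energies, gas phase, geometries from B3LYP-D3(BJ)/def2-SVP throughout. At M06-2X/def2-TZVP this step's barrier is 23.0 kcal/mol, at ωB97M-V/def2-TZVP 23.9 kcal/mol: a move by +0.9 kcal/mol. Over 30 steps of the class, computed alike, that change has a median of +1.1 kcal/mol; its middle eight tenths run from +0.3 kcal/mol to +1.7 kcal/mol: this step lies inside that span. For a next step computed alike expect the barrier at ωB97M-V/def2-TZVP within 0.8 kcal/mol of its barrier at M06-2X/def2-TZVP plus the class's median: it held in eight of ten or more of these steps. If nothing is added, this step's barrier at M06-2X/def2-TZVP is 0.9 kcal/mol off the one at ωB97M-V/def2-TZVP; the sum with the median, 24.1 kcal/mol, is 0.2 kcal/mol off, within the allowance. This step is itself among the 30 steps counted.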